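`Br[c:4]1o[cH:8][cH:3][cH:6]1.C/[CH:2]=[CH:7]/C#N`

How does the cycloaddition of a furan with this nitrile alkene respond when the group on C4 is changed from bromo to methoxy?

Let us begin with what the drawings tell us. The bromo member is drawn as `Br[c:4]1o[cH:8][cH:3][cH:6]1.C/[CH:2]=[CH:7]/C#N>>C[C@@H:2]1[C@@H:8]2O[C@@:4](Br)([CH:6]=[CH:3]2)[C@H:7]1C#N`, and the methoxy member as `CO[c:4]1o[cH:8][cH:3][cH:6]1.C/[CH:2]=[CH:7]/C#N>>CO[C@@:4]12O[C@@H:8]([CH:3]=[CH:6]1)[C@H:2](C)[C@H:7]2C#N`. The two reactions differ in one group, and that group stands on C4 of the furan ring. C4 is itself a reacting atom. Next to it stand the ring oxygen and C6. On the other partner, C7 carries the cyano group and C2 carries the methyl group. Two bonds form, C4-C7 and C8-C2. C6-C3 rises to a double bond, while C4-C6, C3-C8 and C7-C2 each drop to a single bond. At the transition state of both members the reacting atoms form a ring of six atoms, endo in both.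

Before any numbers, consider how a forecaster read these structures. The forecaster reasoned that the methoxy oxygen would donate a lone pair into the furan ring. It reasoned that this should raise the energy of the highest occupied orbital of the furan and concentrate density at C8. The forecaster expected partial positive character at C4, and it reasoned that the methoxy oxygen on that atom would stabilize it. The forecaster thought that bromine would donate weakly and pull electrons out of the ring. It concluded that the methoxy member would have the lower barrier and put a figure on the gap.

Energies are given in electronic energy at ωB97M-V/def2-TZVP//B3LYP-D3(BJ)/def2-SVP in the gas phase, unless something else is named, and a barrier is counted from the separated molecules. The blind forecast that the methoxy member would have the lower barrier holds: the barrier in electronic energy above the separated molecules at ωB97M-V/def2-TZVP//B3LYP-D3(BJ)/def2-SVP in the gas phase for the methoxy member, 17.7 kcal/mol, is lower than that for the bromo member, 20.8 kcal/mol. As for the size of the gap, the blind forecast of 4.0 kcal/mol for the gap by which the methoxy member would lie below the other, both barriers taken in electronic energy above the separated molecules at ωB97M-V/def2-TZVP//B3LYP-D3(BJ)/def2-SVP in the gas phase, came out 0.9 kcal/mol too large, which counts as a hit. The barrier in electronic energy above the separated molecules at ωB97M-V/def2-TZVP//B3LYP-D3(BJ)/def2-SVP in the gas phase of the bromo member lies 3.1 kcal/mol above that of the methoxy member.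

Now let us go through the transition states bond by bond. The bond orders are of Wiberg's kind, in the IAO basis, at B3LYP-D3(BJ)/def2-SVP. The group stands on C4. The next bond to ask about is C4-C7. The share of its change in bond order that C4-C7 has made at the transition state of the bromo member, 36%, is larger than that at the transition state of the methoxy member, 27%. The other new bond joins C8 to C2, and the share of its change in bond order that C8-C2 has made at the transition state of the methoxy member, 59%, is larger than that at the transition state of the bromo member, 53%. Over the pair of forming bonds, the mean share of their change in bond order that the two forming bonds have made at the transition state of the methoxy member, 43%, and that at the transition state of the bromo member, 45%, are about the same. Within the methoxy member, at the transition state of the methoxy member, C4-C7 is less advanced than C8-C2.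

Two questions remain for each member: how evenly the bonds change, and where the step ends. On the evenness, the synchronicity at the transition state of the bromo member, 0.80, is larger than that at the transition state of the methoxy member, 0.64. As for the place along the path, the transition state is central in both members. At the product end, the reaction energy in electronic energy between the separate, relaxed molecules of the two sides at ωB97M-V/def2-TZVP//B3LYP-D3(BJ)/def2-SVP in the gas phase for the bromo member, -15.2 kcal/mol, is higher than that for the methoxy member, -16.6 kcal/mol.

One more pair of barriers closes our account: the barrier in electronic energy above the separated molecules at B3LYP-D3(BJ)/def2-SVP in the gas phase for the methoxy member, 14.0 kcal/mol, is lower than that for the bromo member, 17.3 kcal/mol.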